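`O=[C:3]1[CH2:9][CH:5]=[C:6](Oc2ccccc2)[CH2:8][O:7]1`

C9-C3 breaks and C8-O7 breaks, and those are the two single bonds that have to go. C9-C5 rises to a double bond, C6-C8 rises to a double bond, O7-C3 rises to a double bond, and C5-C6 drops to a single bond. With every label in place, the whole change is `O=[C:3]1[CH2:9][CH:5]=[C:6](Oc2ccccc2)[CH2:8][O:7]1>>O=[C:3]=[O:7].c1ccc(O[C:6]([CH:5]=[CH2:9])=[CH2:8])cc1`. It takes one molecule to two.

The starting material, `O=[C:3]1[CH2:9][CH:5]=[C:6](Oc2ccccc2)[CH2:8][O:7]1`, is a cyclic ester with six atoms in its ring. Walk round that ring from the carbonyl carbon. C3 carries the carbonyl oxygen outside the ring, and it is bonded to the ring oxygen O7 and to the methylene carbon C9. C9 is joined to C5, a ring carbon with one hydrogen. C5 is double-bonded to C6. C6 carries the phenoxy group through that group's oxygen, and it is joined to the second methylene carbon, C8. C8 is bonded to O7, and that brings the walk back to its start.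

The one substituent on the ring is the phenoxy group, and it stands on C6, with C5 and C8 as its neighbours in the ring. The phenyl ring carries no label, and none of its bonds changes.

Now the products. `O=[C:3]=[O:7]` is carbon dioxide, built from C3, O7 and the carbonyl oxygen. `[CH2:9]=[CH:5][C:6](=[CH2:8])Oc1ccccc1` is the diene, a chain of four carbons running C9, C5, C6, C8, with C9 and C8 as its methylene ends. The phenoxy group stays on C6, which is now an inner carbon of the diene, between C5 and C8. The ring atoms divide between the two products: C3 and O7 go to the carbon dioxide, and C9, C5, C6 and C8 go to the diene.

34 reactions that we have computed ourselves make up a card of this reaction's class: each, as drawn, a retro-hetero-Diels-Alder loss of carbon dioxide from a 3,6-dihydro-2-pyranone to a diene, each with a path that joins its two ends; all of them start from a 3,6-dihydro-2-pyranone with a group at position 5. The level is ωB97M-V/def2-TZVP//B3LYP-D3(BJ)/def2-SVP in the gas phase, the energies are electronic, and a barrier counts from the minimum at the reactant end of the path. The card's median barrier is 46.3 kcal/mol, and eight of ten of its barriers lie between 44.6 kcal/mol and 47.2 kcal/mol. Tried on its own members, each left out in turn, the median of the others misses the calculated barrier by 0.8 kcal/mol on the mean; 85% of these estimates lie within two kcal/mol. Made without this reaction, the estimate is 46.3 kcal/mol. The calculation gives a barrier of 48.4 kcal/mol. That lies over the upper end of the span of the card's middle eight tenths. The estimate is 2.1 kcal/mol too low; this miss is larger than the card's mean error, 0.8 kcal/mol. At the saddle point, C9-C3: between 1.77 Å and 1.82 Å in eight of ten of the card's reactions, 1.79 Å by the card's estimate, 1.77 Å in the calculation; C8-O7: between 2.13 Å and 2.18 Å in eight of ten of the card's reactions, 2.16 Å by the card's estimate, 2.17 Å in the calculation. Judged by how far the bond changes have come, the transition state is central.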